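The question is which bonds change in this step and how high its barrier is.

In `O=[C:6]1[CH:8]=[C:9](c2ccccc2)[C@H:2]1c1cccnc1>>O=[C:6]=[CH:8]/[C:9](c1ccccc1)=[CH:2]/c1cccnc1`, a phenyl group sits on C9 and a pyridine ring sits on C2, joined there through a ring carbon that is one carbon away from the ring nitrogen. As drawn, from left to right, this step is an electrocyclic ring opening of a cyclobutenone to a vinylketene.

The reactant `O=[C:6]1[CH:8]=[C:9](c2ccccc2)[C@H:2]1c1cccnc1` holds a ring of four carbons, running C6, C8, C9, C2 and closed by the bond between C2 and C6. C6 is the carbonyl carbon: it is bonded to the oxygen, to C8 and to C2, and it carries no hydrogen. C8 bears one hydrogen and is joined to C9 by the ring's double bond. C9 bears the phenyl group and is joined to C2 by a single bond. C2 bears one hydrogen and the pyridine ring, and it is the one stereocentre of the reactant. The two aromatic groups therefore stand on neighbouring ring atoms, and the carbonyl group stands next to the carbon with the pyridine ring.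

One bond breaks and none forms: C6-C2 breaks. Three further bonds change their order. C6-C8 rises to a double bond, C9-C2 rises to a double bond, and C8-C9 drops to a single bond. The oxygen stays on C6, each hydrogen stays on its carbon, and neither aromatic group has a bond that changes as drawn.

What is new in the open chain `O=[C:6]=[CH:8]/[C:9](=[CH:2]/c1cccnc1)c1ccccc1` is the ketene unit, in which C6 carries double bonds to both the oxygen and C8, and the double bond C9-C2, which leaves C2 without a stereocentre.

Both barriers count from the minimum at the reactant end of the path, at B3LYP-D3(BJ)/def2-SVP in the gas phase, with geometries and harmonic frequencies of that level; in this class one molecule passes through the saddle point. Added here is the change in zero-point energy, the energy that a molecule's vibrations keep even at absolute zero. A correction of -1.6 kcal/mol leads from 20.0 kcal/mol in electronic energy to 18.4 kcal/mol with zero-point energy. In the 96 reactions counted for this class the median correction is -1.6 kcal/mol, four in five from -1.8 kcal/mol to -1.4 kcal/mol. For a further reaction of the class: its electronic barrier less 1.6 kcal/mol, margin 0.2 kcal/mol: enough in at least four of five counted reactions. For this reaction the median correction gives 18.4 kcal/mol, the computed barrier 18.4 kcal/mol: a gap of 0.0 kcal/mol, inside the margin.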